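Notes to self on `c1[nH]c[c:3]([O:4][CH3:8])[n:5]1>>c1[nH]c[c:3]([O-:4])[n+:5]1[CH3:8]`. Reading the drawing: the reactant `[CH3:8][O:4][c:3]1c[nH]c[n:5]1` is a five-membered ring with two nitrogens, and C3 carries both the methoxy oxygen O4 and the ring nitrogen N5. The methyl carbon C8 hangs on O4. In the product `[CH3:8][n+:5]1c[nH]c[c:3]1[O-:4]` that methyl sits on N5, which is drawn with a positive formal charge, and O4 is drawn with a negative one. So C8-O4 breaks and C8-N5 forms. The reacting atoms C8, O4, C3 and N5 make a ring of four atoms at the transition state. The ring nitrogen that bears hydrogen is not among the reacting atoms.

What did the blind forecaster make of this? The forecaster reasoned that a four-membered arrangement would keep the methyl carbon away from the linear alignment that a substitution at carbon prefers, so it expected a very costly step. It also thought that a charge-separated product without solvent should lie above the neutral reactant. From that it inferred a product-like saddle point, so the bond to nitrogen should be somewhat further along than the bond to oxygen. It expected the methyl carbon to sit at almost equal distances from both heteroatoms, and it guessed that the nitrogen would be slightly the closer one.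

The energies at B97-D3/def2-mSVP are electronic energies in the gas phase, each side as the set optimised it: the energies and the saddle point come from the data set of Grambow, Pattanaik and Green, which checked that the motion of the imaginary mode fits the bonds that change and reports no path followed down from the saddle point. Ours, at B3LYP-D3(BJ)/def2-SVP on the set's geometries, are the bond orders (Wiberg, IAO basis), the IAO charges and any energy named at that level.

How long are the two changing bonds at the saddle point? The calculation gives 2.17 Å for C8-N5 and 2.19 Å for C8-O4 at the transition state. On the carbon-nitrogen distance: the forecast of 1.98 Å for C8-N5 was 0.19 Å too short. On the carbon-oxygen distance: the forecast of 2.02 Å for C8-O4 was 0.17 Å too short. For reference, the calculation has C8-O4 measuring 1.43 Å in the reactant, and C8-N5 measuring 1.45 Å in the product.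

How far has each bond come? By bond order, C8-N5 has made 42% of its change in bond order at the transition state, and C8-O4 has made 58% of its change in bond order. On the two changing bonds: the blind forecast that C8-N5 would be further along than C8-O4 at the transition state is one that the numbers lean against: they put C8-O4 ahead, though not by enough on every measure for a firm call. As for where the saddle point stands between the two sides, this is a central transition state.

Where does the charge sit on the oxygen? The calculation finds a charge of -0.34 e on O4 in the reactant and a charge of -0.51 e on O4 at the transition state.

Now the energies. The calculation gives a 58.0 kcal/mol barrier above the reactant. On the height of it: the blind forecast of 55.0 kcal/mol for the barrier was 3.0 kcal/mol too low. Comparing the two sides, the calculation gives a reaction energy of -2.2 kcal/mol. At this level, the calculation does not bear out the guess that the product would lie above the reactant. For the way back it gives a 60.2 kcal/mol reverse barrier above the product.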